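`CC(C)Oc1ccc([N:2]2[CH2:3][C:8]2(C#N)C#N)cc1`

What does "the barrier" of the step below come to, and which different numbers can carry that name?

The reactant contains a three-membered ring. Its nitrogen, N2, carries an aryl ring with an isopropoxy group in the para position. C3 is a methylene carbon, and C8 carries two cyano groups. The step as drawn is `CC(C)Oc1ccc([N:2]2[CH2:3][C:8]2(C#N)C#N)cc1>>CC(C)Oc1ccc([N+:2](=[CH2:3])[C-:8](C#N)C#N)cc1`. In the drawing, C8-C3 breaks and N2-C3 rises to a double bond, and the product carries a positive formal charge on N2 and a negative formal charge on C8.

As drawn, from left to right, this step is a ring opening of an aziridine to an azomethine ylide.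

Three questions are open. Which kind of energy is meant when somebody quotes the barrier, and how far does the number move from one kind to the next? From which minimum is it counted? Where does the product end of the path lie relative to its start?

What follows is electronic energy at ωB97M-V/def2-TZVP on geometries from B3LYP-D3(BJ)/def2-SVP in the gas phase wherever nothing else is named, with each barrier counted from the reactant at its lowest located minimum. On that footing, the opening of the ring meets a barrier in electronic energy above the reactant at its lowest located minimum at ωB97M-V/def2-TZVP//B3LYP-D3(BJ)/def2-SVP in the gas phase that comes to 31.6 kcal/mol.

The next kinds of energy form a ladder, taken one rung at a time. Zero-point energy enters, and the step now shows a barrier in electronic energy with zero-point energy above the reactant at its lowest located minimum at ωB97M-V/def2-TZVP//B3LYP-D3(BJ)/def2-SVP in the gas phase that comes to 30.2 kcal/mol. Enthalpy brings a barrier in enthalpy above the reactant at its lowest located minimum at ωB97M-V/def2-TZVP//B3LYP-D3(BJ)/def2-SVP in the gas phase that comes to 30.3 kcal/mol. For free energy in its harmonic form, the calculation gives a barrier in free energy (harmonic, 1 atm) above the reactant at its lowest located minimum at ωB97M-V/def2-TZVP//B3LYP-D3(BJ)/def2-SVP in the gas phase that comes to 30.1 kcal/mol. Read as a shift, going from electronic energy to free energy (harmonic, 1 atm) at B3LYP-D3(BJ)/def2-SVP in the gas phase lowers the barrier, counted from the reactant at its lowest located minimum, by 1.5 kcal/mol. The treatment of the low modes is the next rung, and the scheme after Grimme leads to a barrier in free energy (low modes after Grimme, 1 atm) above the reactant at its lowest located minimum at ωB97M-V/def2-TZVP//B3LYP-D3(BJ)/def2-SVP in the gas phase that comes to 30.1 kcal/mol.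

The standard state of a free energy for a dissolved species is the reference concentration at which that species is taken to stand. With this reference, the harmonic treatment gives a barrier in free energy (harmonic, 1 M) above the reactant at its lowest located minimum at ωB97M-V/def2-TZVP//B3LYP-D3(BJ)/def2-SVP in the gas phase that comes to 30.1 kcal/mol. The scheme after Grimme, on the same reference, arrives at a barrier in free energy (low modes after Grimme, 1 M) above the reactant at its lowest located minimum at ωB97M-V/def2-TZVP//B3LYP-D3(BJ)/def2-SVP in the gas phase that comes to 30.1 kcal/mol.

The starting point of the count is the remaining question. The reactant is a single molecule, and the minimum at the reactant end of the path is a zero of its own. Counted from there, the step shows a barrier in electronic energy above the minimum at the reactant end of the path at ωB97M-V/def2-TZVP//B3LYP-D3(BJ)/def2-SVP in the gas phase that comes to 31.6 kcal/mol.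

Where does the step lead? The step has a reaction energy of 5.0 kcal/mol in electronic energy between the minima at the two ends of the path at ωB97M-V/def2-TZVP//B3LYP-D3(BJ)/def2-SVP in the gas phase. It also has a reaction energy of -3.3 kcal/mol in electronic energy between the minima at the two ends of the path at B3LYP-D3(BJ)/def2-SVP in the gas phase.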